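`CN(C)C(=O)[N-:8]/[N+:2](C)=[N:5]/C.FC(F)(F)[C:6]#[CH:7]>>CN(C)C(=O)[N:8]1[N:2](C)[N:5](C)[CH:7]=[C:6]1C(F)(F)F`

`C/[N:5]=[N+:2](\C)[N-:8]c1ccccc1.FC(F)(F)[C:6]#[CH:7]>>C[N:5]1[N:2](C)[N:8](c2ccccc2)[C:6](C(F)(F)F)=[CH:7]1`

Each of the two reactions drawn here, read from left to right, is a 1,3-dipolar cycloaddition of an azimine to an alkyne.

One swap separates the two: the group on N8, which is dimethylcarbamoyl in the dimethylcarbamoyl member and phenyl in the phenyl member. Everything else in the drawings is shared. The azimine in both is a chain of three nitrogens, N5, N2 and N8. N5 carries a methyl group and is double-bonded to N2; N2 carries a methyl group and the formal positive charge; N8 carries the formal negative charge and the varied group. In the dimethylcarbamoyl member, N8 is bonded to a carbonyl carbon that also holds a dimethylamino nitrogen. In the phenyl member, N8 is bonded straight to a carbon of a six-membered benzene ring. The partner in both is a terminal alkyne: C7 bears the hydrogen and is triple-bonded to C6, and C6 holds a trifluoromethyl group.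

Two bonds form, N5-C7 and N8-C6. N5-N2 drops to a single bond, and C7-C6 drops to a double bond. No atom is lost. N8 takes one of the new bonds, so the varied group sits directly on a reacting atom. Each product is a neutral five-membered ring of N8, N2, N5, C7 and C6, with every substituent still on its atom.

The barriers are given in electronic energy, in the gas phase; both members' barriers are counted from the separated molecules; no structure is optimised anew for either level: the geometries are those of B3LYP-D3(BJ)/def2-SVP; gaps of 1.0 kcal/mol or less are left uncalled.

For the dimethylcarbamoyl member the barrier at B3LYP/def2-SVP is 13.2 kcal/mol, for the phenyl member it is 11.6 kcal/mol, a gap of 1.6 kcal/mol with the phenyl member as the lower.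

The dimethylcarbamoyl member comes to a barrier of 4.4 kcal/mol at B3LYP-D3(BJ)/def2-SVP, the phenyl member to one of 3.5 kcal/mol: the two lie 0.9 kcal/mol apart, too close to call.

The dimethylcarbamoyl member's barrier moves by -8.8 kcal/mol from B3LYP/def2-SVP to B3LYP-D3(BJ)/def2-SVP, the phenyl member's by -8.1 kcal/mol: the gap (the phenyl member's barrier less the dimethylcarbamoyl member's) goes from -1.6 kcal/mol to -0.9 kcal/mol and so moves by 0.7 kcal/mol.

Among 354 counted pairs that 297 reactions of the class form, a barrier's move has a median size of 8.6 kcal/mol, a gap's move one of 0.4 kcal/mol, and eight of ten gaps move by no more than 0.8 kcal/mol; where the gap is called at B3LYP/def2-SVP, in 214 pairs, the order holds at B3LYP-D3(BJ)/def2-SVP in 196, turns in 2 and is too close to call in 16; the class's count takes in this pair too.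

When a further pair of the class is taken up, the estimate of the gap at B3LYP-D3(BJ)/def2-SVP is the gap at B3LYP/def2-SVP, to within 0.8 kcal/mol in eight cases of ten; against a gap's 0.4 kcal/mol, a barrier's own median move is 8.6 kcal/mol: twice as much or more; these numbers are on the change of level alone, not on how true either level is.

Worked on this pair: a move of 0.7 kcal/mol, within the allowance of 0.8 kcal/mol; and the order that is called at B3LYP/def2-SVP cannot be called at B3LYP-D3(BJ)/def2-SVP.

How often such an estimate holds was counted on some computed cases of the class; for further cases it may hold less often.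

The barriers are better taken from ωB97M-V/def2-TZVP, which on the same geometries gives 11.6 kcal/mol for the dimethylcarbamoyl member and 8.3 kcal/mol for the phenyl member. By those values the phenyl member has the lower barrier.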